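`COC(=O)C[N+:5](=[CH2:4])[O-:6].COC(=O)OC[C:1]#[CH:3]`

In the nitrone, C4 is an unsubstituted methylene end, doubly bonded to N5. N5 bears the formal positive charge and also a methylene group that leads on to a methyl ester. O6 bears the formal negative charge and has N5 as its only neighbour. In the alkyne, C3 is the terminal carbon and carries one hydrogen, while C1, its triple-bonded neighbour, carries a methylene group whose oxygen belongs to a methyl carbonate. As drawn, the step runs from these two molecules to one ring: `COC(=O)C[N+:5](=[CH2:4])[O-:6].COC(=O)OC[C:1]#[CH:3]>>COC(=O)C[N:5]1[CH2:4][CH:3]=[C:1](COC(=O)OC)[O:6]1`.

As drawn, from left to right, this step is a 1,3-dipolar cycloaddition of a nitrone to an alkyne.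

Two bonds form. C4-C3 joins the methylene end to the terminal alkyne carbon, and O6-C1 joins the oxygen to the alkyne carbon that bears the side chain. The ring that closes has five atoms: N5, C4, C3, C1 and O6. N5, C4 and O6 come from the nitrone, C3 and C1 from the alkyne. C4-N5 drops to a single bond. C3-C1, drawn triple on the left, is drawn double on the right, and it stands in the ring with the carbonate side chain still on C1. The ester side chain stays on N5, and the formal charges on N5 and O6 are gone from the product as drawn.

Energies and distances now have to come from the calculation. Energies are given in electronic energy at B3LYP-D3(BJ)/def2-SVP in the gas phase and a barrier is counted from the complex of the two partners, unless something else is named. By bond order is meant the Wiberg bond order in the IAO basis. The two bonds to watch are C4-C3 and O6-C1. Once 4% of the stretch of the path in which the bonds change lies behind, the electronic energy at B3LYP-D3(BJ)/def2-SVP in the gas phase has come to 4.9 kcal/mol above the complex of the two partners; C4-C3 measures 2.63 Å (bond order 0.07), O6-C1 measures 2.48 Å (0.07).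

Where does the transition state lie? The transition state lies at 37% of the stretch of the path in which the bonds change. How high does it stand? The calculation gives a barrier of 11.3 kcal/mol in electronic energy above the complex of the two partners at B3LYP-D3(BJ)/def2-SVP in the gas phase. Beside it stands a barrier of 14.5 kcal/mol in electronic energy above the complex of the two partners at ωB97M-V/def2-TZVP//B3LYP-D3(BJ)/def2-SVP in the gas phase. How far have the two forming bonds come at that point? At the transition state the two forming bonds stand, on average, at 30% of their change in bond order; under 40% counts as early and over 60% as late, so it is early; the per cent of the stretch measures something else, the place on the way.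

Now the same two bonds again, C4-C3 and O6-C1. Once 99% of the stretch of the path in which the bonds change lies behind, the electronic energy at B3LYP-D3(BJ)/def2-SVP in the gas phase has come to 35.6 kcal/mol below the complex of the two partners; C4-C3 measures 1.54 Å (bond order 0.98), O6-C1 measures 1.45 Å (0.96). At 99% of that stretch the path is not yet at its end: the energy there lies 10.9 kcal/mol above the minimum at the product end of the path. The whole step has a reaction energy that comes to -46.5 kcal/mol in electronic energy between the minima at the two ends of the path at B3LYP-D3(BJ)/def2-SVP in the gas phase.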